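The forecaster reasoned from `CC(=O)[C:5]#[N+:1][N-:3]C.CC(=O)[C:4](C)=[CH2:6]>>CC(=O)[C:5]1=[N:1][N:3](C)[C@:4](C)(C(C)=O)[CH2:6]1` that C6, the unsubstituted methylene end, should be the most electrophilic carbon of the alkene and the most open to attack. The step drawn here, read from left to right, is a 1,3-dipolar cycloaddition of a nitrile imine to an alkene. Partner A is `C[N-:3][N+:1]#[C:5]C(C)=O`, which bears N1, N3 and C5, and partner B is `[CH2:6]=[C:4](C)C(C)=O`, which bears C4 and C6.

What can be read off the drawing before anything else? C5 bears an acetyl group and N3 bears a methyl group, with N1 standing between C5 and N3. C4 bears a methyl group and an acetyl group, and C6 is a bare methylene end. Two bonds form, C5-C6 and N3-C4, while C6-C4 drops to a single bond and C5-N1 drops from a triple to a double bond. The ring drawn in the product has five members, and C4 ends up as a stereocentre.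

What has to be known next is how the two new bonds share the work, how high the climb is, and where the saddle point lies on the path. The forecaster reasoned that the nucleophilic carbon C5 would reach C6 first and that C5-C6 would be the shorter of the two contacts at the saddle point. It reasoned that N3-C4 would lag well behind, since C4 would have to become a quaternary centre beside the methyl group on N3. The forecaster judged that both partners would be poor in electrons and that the acetyl group on C5 would weaken the orbital match. It reasoned that the substitution at C4 would add to the cost. The forecaster pictured one bond substantially formed and the other only beginning, with the dipole partly bent. It concluded that the transition state should sit central on the path.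

Is there a true saddle point to examine at all? The optimised structure has a single imaginary frequency of 254i cm-1. How far apart are the two carbons that must bond? The calculation has a C5-C6 distance of 2.31 Å at the transition state, set against a C5-C6 distance of 1.51 Å at the product end of the path. The blind forecast of 2.15 Å for C5-C6 at the transition state is 0.16 Å shorter than the calculated value. And the pair on the other side of the ring? Here the structure has an N3-C4 distance of 2.61 Å, set against an N3-C4 distance of 1.49 Å at the product end of the path. The blind forecast of 2.55 Å for N3-C4 at the transition state is 0.06 Å shorter than the calculated value and counts as a hit.

Distances need a second measure beside them, and its terms have to be fixed: by bond order is meant the Wiberg bond order in the IAO basis, by charge the IAO charge, at B3LYP-D3(BJ)/def2-SVP. How much bonding exists between the reacting atoms at the saddle point? The new bonds show a bond order of 0.22 for C5-C6 at the transition state and a bond order of 0.11 for N3-C4. C5-C6 has made 22% of its change in bond order, and N3-C4 has made 11% of its change in bond order. The two forming bonds have made 16% of their change in bond order on average. The bonds already present in the partners stand at a bond order of 1.99 for C5-N1, a bond order of 1.66 for C6-C4 and a bond order of 1.54 for N3-N1. As for the place of the saddle point on the path, the blind forecast that the transition state would be central does not hold: the saddle point is early.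

Does anything interrupt the path? Along the path the bonds change in one stage, with a synchronicity of 0.67 at the transition state. What moves in the motion across the saddle point? C5-C6 makes up 80% of the stretching of the two forming bonds in the imaginary mode, and N3-C4 makes up 20% of the stretching of the two forming bonds in the imaginary mode.

Energies come next, and their convention has to be stated first: here the level is ωB97M-V/def2-TZVP//B3LYP-D3(BJ)/def2-SVP in the gas phase, energies are told in free energy (low modes after Grimme, 1 M) and a barrier is measured from the complex of the two partners, save where something else is named. What does each partner pay to take on its shape at the saddle point? The electronic distortion energy of partner B at B3LYP-D3(BJ)/def2-SVP in the gas phase, 1.7 kcal/mol, is smaller than that of partner A, 9.9 kcal/mol. What comes back from the contact between them? The calculation has an electronic interaction energy of -15.2 kcal/mol between the two distorted partners at the transition state at B3LYP-D3(BJ)/def2-SVP in the gas phase. Which pair of frontier orbitals lies closer? The gap from the HOMO of partner B to the LUMO of partner A at B3LYP-D3(BJ)/def2-SVP, 5.3 eV, is larger than the gap from the HOMO of partner A to the LUMO of partner B at B3LYP-D3(BJ)/def2-SVP, 4.9 eV.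

Where does the path end? Its two minima are separated by a reaction energy that comes to -59.2 kcal/mol in free energy (low modes after Grimme, 1 M) between the minima at the two ends of the path at ωB97M-V/def2-TZVP//B3LYP-D3(BJ)/def2-SVP in the gas phase. That leaves the question of how high the saddle point stands, and how much the answer depends on the method chosen. The barrier in free energy (low modes after Grimme, 1 M) above the complex of the two partners in the gas phase, always with the saddle point and the minima on both sides as optimised at B3LYP-D3(BJ)/def2-SVP, comes to 5.9 kcal/mol at B3LYP-D3(BJ)/def2-SVP, 7.5 kcal/mol at M06-2X/6-31G(d), 5.5 kcal/mol at PBE0-D3(BJ)/def2-TZVP, 8.6 kcal/mol at ωB97X-D/def2-TZVP and 7.5 kcal/mol at ωB97M-V/def2-TZVP. The blind forecast of 22.0 kcal/mol for the barrier in free energy (low modes after Grimme, 1 M) above the complex of the two partners at ωB97M-V/def2-TZVP//B3LYP-D3(BJ)/def2-SVP in the gas phase lies 14.5 kcal/mol over the calculated value.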